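The alkene `COC(OC)/[CH:4]=[CH:5]/C` bears a dimethoxymethyl group on C4 and a methyl group on C5, and its partner is the dipole `[CH2:7]=[NH+:1][CH2-:2]`. Drawn in full, the reaction is `[CH2:7]=[NH+:1][CH2-:2].COC(OC)/[CH:4]=[CH:5]/C>>COC(OC)[C@@H:4]1[CH2:2][NH:1][CH2:7][C@H:5]1C`: C7-C5 and C2-C4 form, and a ring of five atoms closes. The second member uses the alkene `C/[CH:5]=[CH:4]/C1CCC1`, with a cyclobutyl group on C4 in place of the dimethoxymethyl group. The one change therefore sits directly on an atom that gains a bond, and the methyl group stays on the neighbouring C5.

The forecaster judged the cyclobutyl group to be an ordinary, weakly donating alkyl group. It reasoned that such a group would make the alkene a poorer partner for the dipole. The forecaster argued that the two oxygen atoms of the dimethoxymethyl group would lower the empty orbital of the alkene by induction. They should also improve the match with the filled orbital of the dipole and stabilize the partial negative charge developing at C4. The forecaster concluded that the dimethoxymethyl member would have the lower barrier. The forecaster reasoned that the gap would stay limited since the group would act only through induction and through space.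

Unless something else is named, barriers are counted from the separated molecules and given in electronic energy, in the gas phase, at ωB97M-V/def2-TZVP//B3LYP-D3(BJ)/def2-SVP. The blind forecast that the dimethoxymethyl member would have the lower barrier holds: the barrier in electronic energy above the separated molecules at ωB97M-V/def2-TZVP//B3LYP-D3(BJ)/def2-SVP in the gas phase for the dimethoxymethyl member, -0.5 kcal/mol, is lower than that for the cyclobutyl member, 1.6 kcal/mol. As for the size of the difference, the blind forecast of 2.0 kcal/mol for the gap by which the dimethoxymethyl member would lie below the other, both barriers taken in electronic energy above the separated molecules at ωB97M-V/def2-TZVP//B3LYP-D3(BJ)/def2-SVP in the gas phase, came out 0.1 kcal/mol too small, which counts as a hit. In the calculation, the barrier in electronic energy above the separated molecules at ωB97M-V/def2-TZVP//B3LYP-D3(BJ)/def2-SVP in the gas phase of the cyclobutyl member lies 2.1 kcal/mol above that of the dimethoxymethyl member.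

Each transition state is exo, and its reacting atoms form a ring of five atoms. The changed group stands on C4. The next bond to ask about is C2-C4, then C7-C5 at the neighbouring alkene carbon. Bond orders are Wiberg bond orders in the IAO basis, at B3LYP-D3(BJ)/def2-SVP. The optimised structures show C7-C5 at 2.54 Å and C2-C4 at 2.49 Å at the transition state of the dimethoxymethyl member and C7-C5 at 2.49 Å and C2-C4 at 2.46 Å at the transition state of the cyclobutyl member. The two members are about the same in the C2-C4 distance, the share of its change in bond order that C7-C5 has made and the share of its change in bond order that C2-C4 has made, all at the transition state. At C5, C7-C5 at the transition state of the cyclobutyl member, 2.49 Å, is shorter than that bond at the transition state of the dimethoxymethyl member, 2.54 Å. Within the first structure, at the transition state of the dimethoxymethyl member, C7-C5 and C2-C4 are about equally far along, and in the second, at the transition state of the cyclobutyl member, C2-C4 and C7-C5 are about equally far along. Along the path, the transition state is early in both members. At the end of the step, the reaction energy in electronic energy between the separate, relaxed molecules of the two sides at ωB97M-V/def2-TZVP//B3LYP-D3(BJ)/def2-SVP in the gas phase for the cyclobutyl member, -72.2 kcal/mol, is higher than that for the dimethoxymethyl member, -74.1 kcal/mol. For comparison, the barrier in electronic energy above the separated molecules at B3LYP-D3(BJ)/def2-SVP in the gas phase for the cyclobutyl member, -0.7 kcal/mol, is higher than that for the dimethoxymethyl member, -2.9 kcal/mol.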